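On the dienophile `CO/[CH:9]=[CH:6]/C#N` a methoxy group sits on C9 and a cyano group on C6. The diene is `C[C:5]([CH:3]=[CH2:7])=[CH2:2]` in the methyl member and `F[C:5]([CH:3]=[CH2:7])=[CH2:2]` in the fluoro member. Its termini are C2 and C7, and the one varied group stands on C5, an inner carbon that gains no bond to the partner but is bonded directly to C2. The whole reaction, for the methyl member, is `C[C:5]([CH:3]=[CH2:7])=[CH2:2].CO/[CH:9]=[CH:6]/C#N>>CO[C@H:9]1[CH2:2][C:5](C)=[CH:3][CH2:7][C@@H:6]1C#N`. C7-C6 and C2-C9 form, and a six-membered ring closes. C6-C9, C5-C2 and C7-C3 each drop to a single bond, and C3-C5 rises to a double bond. The same bonds change in the fluoro member.

From these structures the forecaster reasoned that the methyl group would be a mild donor. It reasoned that the filled frontier orbital of the diene would sit at a raised energy, and that this would strengthen the main interaction with C6, mistaking C6 for the electron-poor carbon, which in this dienophile is C9. The forecaster argued that fluorine on C5 would pull electron density out of the diene and weaken that interaction. Fluorine, it argued, should also leave the neighbouring terminus C2 electron deficient, a poor match for the methoxy-bearing carbon C9, but that premise is probably mistaken, as a fluorine lone pair donates π density to C2. The forecaster expected the methyl member to have the lower barrier and put a figure on the gap between the two.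

Here the level is ωB97M-V/def2-TZVP//B3LYP-D3(BJ)/def2-SVP in the gas phase, energies are told in electronic energy and a barrier is measured from the separated molecules, save where something else is named. The blind forecast that the methyl member would have the lower barrier does not hold: the barrier in electronic energy above the separated molecules at ωB97M-V/def2-TZVP//B3LYP-D3(BJ)/def2-SVP in the gas phase for the fluoro member, 25.8 kcal/mol, is lower than that for the methyl member, 27.5 kcal/mol. The barrier in electronic energy above the separated molecules at ωB97M-V/def2-TZVP//B3LYP-D3(BJ)/def2-SVP in the gas phase of the fluoro member lies 1.7 kcal/mol below that of the methyl member. On the size of that gap, the blind forecast of 1.5 kcal/mol for the gap by which the methyl member would lie below the other, both barriers taken in electronic energy above the separated molecules at ωB97M-V/def2-TZVP//B3LYP-D3(BJ)/def2-SVP in the gas phase, came out 3.2 kcal/mol too large.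

Attention now moves to the transition states, where the reacting atoms form a ring of six, endo in both members. The bond orders are of Wiberg's kind, in the IAO basis, at B3LYP-D3(BJ)/def2-SVP. The transition state is early in both members. The group on C5 directs attention to its neighbour C2 and the new bond C2-C9. There, the share of its change in bond order that C2-C9 has made at the transition state of the methyl member, 43%, is larger than that at the transition state of the fluoro member, 37%. The other new bond is C7-C6. The two members are about the same in the mean share of their change in bond order that the two forming bonds have made and the share of its change in bond order that C7-C6 has made, all at the transition state. Within the fluoro member, at the transition state of the fluoro member, C7-C6 and C2-C9 are about equally far along. For the evenness of the two new bonds, the synchronicity at the transition state of the methyl member, 0.89, is smaller than that at the transition state of the fluoro member, 0.99.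

The step ends at `CO[C@H]1CC(C)=CC[C@@H]1C#N` in the methyl member and at `CO[C@H]1CC(F)=CC[C@@H]1C#N` in the fluoro member. The reaction energy in electronic energy between the separate, relaxed molecules of the two sides at ωB97M-V/def2-TZVP//B3LYP-D3(BJ)/def2-SVP in the gas phase for the methyl member, -41.8 kcal/mol, and that for the fluoro member, -41.1 kcal/mol, are about the same. One further pair of barriers completes the comparison: the barrier in electronic energy above the separated molecules at B3LYP-D3(BJ)/def2-SVP in the gas phase for the fluoro member, 20.1 kcal/mol, is lower than that for the methyl member, 21.3 kcal/mol.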